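Notes on this one, for later. What the forecaster could see: the structures, the bonds that change, the level and the medium. What it could not see: any number from the calculation. The reaction as drawn is `C/[N:9]=[CH:7]/[CH:6](O)[C:5](N)=O>>C[N:9]([C:5](N)=O)/[CH:7]=[CH:6]/O`.

Reading the drawing first. In the reactant, C5, the carbon of the carboxamide, sits on C6. C6 carries the hydroxyl and is joined to C7, and C7 is double-bonded to N9, which carries the methyl group. In the product, C5 sits on N9, and C6 and C7 share the double bond of an enol, with the hydroxyl on C6. So C5-N9 forms, C6-C5 breaks, C6-C7 rises to a double bond and C7-N9 drops to a single bond. At the transition state the reacting atoms C5, C6, C7 and N9 form a ring of four atoms.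

The forecaster pictured C5 passing over C7 in a four-centred shift. The forecaster reasoned that such a shift would be hard to pass, and that the amide and hydroxyl groups would ease it only in part. It reasoned that nothing around the molecule would stabilise a charge separation. The forecaster judged that trading a carbon-carbon bond and an imine for a carbon-nitrogen bond and an enol should leave the reaction close to thermoneutral. From that it inferred that the transition state would be central. The forecaster expected C5-N9 to be slightly shorter than C6-C5 there, with both partial bonds long. It reasoned that the nitrogen lone pair would engage the carbonyl carbon at a closer distance than a weakened carbon-carbon bond would need to reach before letting go. It argued that the hydroxyl on C6 should let the old bond stretch far.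

Now the calculation, energies first. Unless something else is named, an energy here is an electronic energy at ωB97M-V/def2-TZVP on geometries from B3LYP-D3(BJ)/def2-SVP in the gas phase, and a barrier is counted from the minimum at the reactant end of the path. The climb comes out as a barrier in electronic energy above the minimum at the reactant end of the path at ωB97M-V/def2-TZVP//B3LYP-D3(BJ)/def2-SVP in the gas phase that comes to 64.0 kcal/mol. The blind forecast of 40.0 kcal/mol for the barrier in electronic energy above the minimum at the reactant end of the path at ωB97M-V/def2-TZVP//B3LYP-D3(BJ)/def2-SVP in the gas phase was 24.0 kcal/mol too low. The step as a whole carries a 4.3 kcal/mol reaction energy in electronic energy between the minima at the two ends of the path at ωB97M-V/def2-TZVP//B3LYP-D3(BJ)/def2-SVP in the gas phase. At this level, the step is more uphill than the forecaster's guess of close to thermoneutral.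

On to the geometry, with the new bond taken up next. The optimised structure has a C5-N9 distance of 1.53 Å at the transition state, set beside a C5-N9 distance of 1.40 Å at the product end of the path. The blind forecast of 2.02 Å for C5-N9 at the transition state was 0.49 Å too long. The bond that goes starts from a C6-C5 distance of 1.54 Å at the reactant end of the path and stands at a C6-C5 distance of 1.91 Å at the transition state. The forecast of 2.12 Å for C6-C5 was 0.21 Å too long.

Then the electrons. The charges are IAO charges and the bond orders are of Wiberg's kind, in the IAO basis, at B3LYP-D3(BJ)/def2-SVP. Charges come in pairs, one atom at both places: N9 carries a charge of -0.26 e on N9 at the reactant end of the path and a charge of -0.07 e on N9 at the transition state. C5 carries a charge of 0.42 e on C5 at the reactant end of the path and a charge of 0.43 e on C5 at the transition state. C6 carries a charge of 0.04 e on C6 at the reactant end of the path and a charge of -0.02 e on C6 at the transition state.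

How far has each bond come? The saddle point has C5-N9 with a bond order of 0.81 and C6-C5 with a bond order of 0.49. The other pair stands at C6-C7 with a bond order of 1.21 and C7-N9 with a bond order of 1.55. Along the path the bonds change in one stage. C5-N9 has covered 73% of the way to its product bond order at the transition state, and C6-C5 has covered 46% of the way to its product bond order. At the transition state, C6-C5 is less advanced than C5-N9. The two forming and breaking bonds have made 59% of their change in bond order on average at the transition state. On the look of the saddle point, the blind forecast that the transition state would be central holds: the transition state is central.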